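`Fc1cccc(-c2ccc([C:4]3=[CH:5][C:3](=[O:9])[C:10](=[O:7])[O:2]3)cc2)c1`

A biaryl group sits on C4 in the step as drawn, a phenyl ring with a meta-fluorophenyl ring at its para position, and a lone hydrogen sits on the neighbouring C5: `Fc1cccc(-c2ccc([C:4]3=[CH:5][C:3](=[O:9])[C:10](=[O:7])[O:2]3)cc2)c1>>Fc1cccc(-c2ccc([C:4]([CH:5]=[C:3]=[O:9])=[O:2])cc2)c1.[C-:10]#[O+:7]`. As drawn, from left to right, this step is a loss of carbon monoxide from a furan-2,3-dione to an alpha-oxoketene. The reactant, `[O:9]=[C:3]1[CH:5]=[C:4](c2ccc(-c3cccc(F)c3)cc2)[O:2][C:10]1=[O:7]`, is a five-membered cyclic compound with one oxygen in its ring and two carbonyl groups side by side. C3 and C10 are the carbons of those carbonyl groups, with O9 on C3 and O7 on C10. O2 is the ring oxygen, and it bridges C4 and C10. C4 and C5 carry the one carbon-carbon double bond of the ring. The product side holds two molecules. One is the open-chain alpha-oxoketene `[O:9]=[C:3]=[CH:5][C:4](=[O:2])c1ccc(-c2cccc(F)c2)cc1`, in which C4 is a ketone carbon with O2 as its carbonyl oxygen, C3 is the ketene carbon, and C5 stands between them. The other is carbon monoxide, `[C-:10]#[O+:7]`, made of C10 and O7. Two bonds break, O2-C10 and C10-C3, and both of them end at C10. No bond forms between atoms that are unbonded in the reactant. Between the atoms of the open chain, O2-C4 rises to a double bond, C3-C5 rises to a double bond, and C5-C4 drops to a single bond. C10-O7, a double bond in the reactant, is the triple bond of carbon monoxide, drawn with a negative formal charge on C10 and a positive one on O7. Geometries, harmonic frequencies and energies are all computed at B3LYP-D3(BJ)/def2-SVP in the gas phase; a reaction energy here is the product side's energy less the reactant side's, taken between the separate, relaxed molecules of the two sides; the class is one in which one molecule becomes two. A correction of -4.4 kcal/mol leads from this step's reaction energy of 22.6 kcal/mol in electronic energy to 18.2 kcal/mol with zero-point energy. The correction is a change in zero-point energy, the energy that every vibration keeps even at absolute zero: one molecule ends as two, so some vibrations have turned into free motion, and the product side holds less zero-point energy. Class aside, over 8,144 computed steps in which one molecule becomes two, none larger than 24 non-hydrogen atoms, -3.8 kcal/mol is the median correction, and from -5.0 kcal/mol to -2.4 kcal/mol lie four in five; for a step whose class is not counted, that gives: electronic reaction energy less 3.8 kcal/mol, margin 1.4 kcal/mol. The 350 steps counted for this class have their median correction at -4.3 kcal/mol, and four in five of the corrections lie between -4.5 kcal/mol and -3.9 kcal/mol; the step told here stands inside that range. On a further step of the class the estimate of the reaction energy with zero-point energy is its electronic reaction energy less 4.3 kcal/mol, give or take 0.4 kcal/mol, that range's farthest reach from its median; neither margin says how accurate a reaction energy is at this level: each measures the spread of the correction. For this step the count of molecules alone leads to 18.8 kcal/mol, the calculation to 18.2 kcal/mol: a gap of 0.6 kcal/mol, inside the count's margin of 1.4 kcal/mol. The class's rule, worked likewise: 22.6 kcal/mol less 4.3 kcal/mol gives 18.3 kcal/mol, 0.1 kcal/mol from the computed 18.2 kcal/mol, inside the class's margin of 0.4 kcal/mol; here the class's rule comes nearer. With the geometries unchanged, a better level, ωB97M-V/def2-TZVP, gives this step an electronic reaction energy of +14.3 kcal/mol.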